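`FC(F)(F)Oc1co[c:1]([N:8]=[N+:9]=[N-:6])[n:4]1`

The reactant carries two groups on a five-membered ring. The azide group stands on C1, which is also bonded to the ring oxygen and to N4. The trifluoromethoxy group stands on the other ring carbon bonded to N4. The step as drawn is `FC(F)(F)Oc1co[c:1]([N:8]=[N+:9]=[N-:6])[n:4]1>>FC(F)(F)Oc1co[c:1]2[n:8][n:9][n:6][n:4]12`. The step drawn here, read from left to right, is an azide-tetrazole ring closure. One bond is drawn as forming, N4-N6, and it ties the azide end N6 to the ring nitrogen N4. No bond is drawn as breaking.

How high should the climb be? The forecaster reasoned that the azide must bend away from linearity to reach N4. The forecaster judged this bending to be the main source of the barrier. The forecaster thought that N4 would be a weak nucleophile in an electron-poor ring. The trifluoromethoxy group was expected to drain further electron density from N4 and make the attack harder.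

Where should the step end? The forecaster thought that the new tetrazole ring would repay much of the stability lost by the azide. The forecaster expected the closed form to lie above the open azide. The withdrawing substituent should tip the balance further toward the azide.

For the height of the climb, energies are given in electronic energy at ωB97M-V/def2-TZVP//B3LYP-D3(BJ)/def2-SVP in the gas phase, unless something else is named, and a barrier is counted from the reactant at its lowest located minimum. The closure has a barrier in electronic energy above the reactant at its lowest located minimum at ωB97M-V/def2-TZVP//B3LYP-D3(BJ)/def2-SVP in the gas phase that comes to 29.9 kcal/mol. The blind forecast of 26.0 kcal/mol for the barrier in electronic energy above the reactant at its lowest located minimum at ωB97M-V/def2-TZVP//B3LYP-D3(BJ)/def2-SVP in the gas phase was 3.9 kcal/mol too low.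

What do the other kinds of energy make of this saddle point? Zero-point energy is the energy of vibration that every molecule keeps in its lowest state. With that term in the count, the step has a barrier in electronic energy with zero-point energy above the reactant at its lowest located minimum at ωB97M-V/def2-TZVP//B3LYP-D3(BJ)/def2-SVP in the gas phase that comes to 29.4 kcal/mol. Enthalpy brings a barrier in enthalpy above the reactant at its lowest located minimum at ωB97M-V/def2-TZVP//B3LYP-D3(BJ)/def2-SVP in the gas phase that comes to 28.7 kcal/mol. Free energy comes next, with a barrier in free energy (harmonic, 1 atm) above the reactant at its lowest located minimum at ωB97M-V/def2-TZVP//B3LYP-D3(BJ)/def2-SVP in the gas phase that comes to 30.3 kcal/mol. The treatment of the low modes gives a barrier in free energy (low modes after Grimme, 1 atm) above the reactant at its lowest located minimum at ωB97M-V/def2-TZVP//B3LYP-D3(BJ)/def2-SVP in the gas phase that comes to 30.2 kcal/mol. The standard state is the remaining choice: the harmonic treatment has a barrier in free energy (harmonic, 1 M) above the reactant at its lowest located minimum at ωB97M-V/def2-TZVP//B3LYP-D3(BJ)/def2-SVP in the gas phase that comes to 30.3 kcal/mol, and the low-mode treatment has a barrier in free energy (low modes after Grimme, 1 M) above the reactant at its lowest located minimum at ωB97M-V/def2-TZVP//B3LYP-D3(BJ)/def2-SVP in the gas phase that comes to 30.2 kcal/mol.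

From where else can the count start? The path offers a zero of its own, and there the closure has a barrier in electronic energy above the minimum at the reactant end of the path at ωB97M-V/def2-TZVP//B3LYP-D3(BJ)/def2-SVP in the gas phase that comes to 29.9 kcal/mol.

Where does the step lead? The closure has a reaction energy in electronic energy between the minima at the two ends of the path at ωB97M-V/def2-TZVP//B3LYP-D3(BJ)/def2-SVP in the gas phase that comes to 15.2 kcal/mol. The step shows a reaction energy in electronic energy between the separate, relaxed molecules of the two sides at ωB97M-V/def2-TZVP//B3LYP-D3(BJ)/def2-SVP in the gas phase that comes to 15.2 kcal/mol. The blind forecast of 3.0 kcal/mol for the reaction energy in electronic energy between the separate, relaxed molecules of the two sides at ωB97M-V/def2-TZVP//B3LYP-D3(BJ)/def2-SVP in the gas phase was 12.2 kcal/mol too low. The path has a reaction energy in electronic energy between the minima at the two ends of the path at B3LYP-D3(BJ)/def2-SVP in the gas phase that comes to 21.7 kcal/mol.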